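`FC(F)(F)c1cccc([C:8](=[O:9])/[CH:7]=[C:5](/C(F)(F)F)[O:3][SiH3:4])c1`

What changes in this silicon shift when the group on C8 is 3-(trifluoromethyl)phenyl in one case and isopropyl in the other?

Let us begin with the drawing of the 3-(trifluoromethyl)phenyl member: `FC(F)(F)c1cccc([C:8](=[O:9])/[CH:7]=[C:5](/C(F)(F)F)[O:3][SiH3:4])c1>>FC(F)(F)c1cccc(/[C:8]([O:9][SiH3:4])=[CH:7]/[C:5](C(F)(F)F)=[O:3])c1`. Si4 sits on O3, and O3 sits on C5, which also carries a trifluoromethyl group. C5 is joined through C7 to C8, and C8 carries O9 as its carbonyl oxygen. The isopropyl member is drawn as `CC(C)[C:8](=[O:9])/[CH:7]=[C:5](\[O:3][SiH3:4])C(F)(F)F`, and it differs in the group on C8 alone.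

Now read the change across the arrow. O9-Si4 forms and O3-Si4 breaks, in the same step. C5-O3 rises to a double bond, as does C8-C7, while O9-C8 and C7-C5 each drop to a single bond.

The varied group stands on C8, right next to O9, the oxygen that receives silicon. From C8 the way to O3 runs through C7 and C5. That leaves some plain questions. What does the change on C8 do to the barrier? How do the two oxygen-silicon bonds look at each transition state? Where does each shift end?

What follows is electronic energy at ωB97M-V/def2-TZVP on geometries from B3LYP-D3(BJ)/def2-SVP in the gas phase wherever nothing else is named, with each barrier counted from the minimum at the reactant end of the path. In the calculation, from the 3-(trifluoromethyl)phenyl member to the isopropyl member the barrier in electronic energy above the minimum at the reactant end of the path at ωB97M-V/def2-TZVP//B3LYP-D3(BJ)/def2-SVP in the gas phase goes down by 1.1 kcal/mol, from 6.9 kcal/mol to 5.8 kcal/mol.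

Next come the transition states. Take O9-Si4, the bond next to the change, and set O3-Si4 beside it. O9-Si4 at the transition state of the 3-(trifluoromethyl)phenyl member, 1.92 Å, and O3-Si4, 1.91 Å, are about the same. For the other group, O9-Si4 at the transition state of the isopropyl member, 1.92 Å, and O3-Si4, 1.91 Å, are about the same.

Charges belong in the comparison too. Bond orders are Wiberg bond orders in the IAO basis and charges are IAO charges, at B3LYP-D3(BJ)/def2-SVP. Setting the two saddle points against each other, the two members are about the same in the O9-Si4 distance, the O3-Si4 distance, the charge on O9, the charge on O3 and the charge on Si4, all at the transition state. As for the place of the saddle point on the path, the transition state is central in both members.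

As for where the shift ends, the reaction energy in electronic energy between the minima at the two ends of the path at ωB97M-V/def2-TZVP//B3LYP-D3(BJ)/def2-SVP in the gas phase for the 3-(trifluoromethyl)phenyl member, 1.3 kcal/mol, and that for the isopropyl member, 0.7 kcal/mol, are about the same.

The method that produced the geometries has its own barriers, and you can set them beside the ones above. For the aryl group the calculation comes to a barrier for the 3-(trifluoromethyl)phenyl member of 6.5 kcal/mol in electronic energy above the minimum at the reactant end of the path at B3LYP-D3(BJ)/def2-SVP in the gas phase. For the other group it comes to a barrier for the isopropyl member of 6.0 kcal/mol in electronic energy above the minimum at the reactant end of the path at B3LYP-D3(BJ)/def2-SVP in the gas phase.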